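How does the aryl radical in this molecule close onto its own allyl group?

Let us make that sharper: how far apart are the two reacting carbons at the saddle point, and how high is the barrier there? We begin with the reaction as drawn: `Brc1c(O)cc(c(c1C/C=C\Cc1[c:4]c(c(Cl)cc1O)OC[CH:1]=[CH2:5])Br)O>>[c:4]12[C@H:1](COc1c(cc(c2C/C=C\Cc1c(c(cc(c1Br)O)O)Br)O)Cl)[CH2:5]`

The change drawn is an attack of an aryl radical on an allyl group that closes a five-membered ring.

Read the left side with care. C4 is the ring carbon that carries the unpaired electron. One neighbour of C4 is the ring carbon holding the ether oxygen, and the other is the ring carbon holding the four-carbon chain, which runs on to a second ring with two bromines and two hydroxyl groups. From the ether oxygen, one methylene group leads to C1, and C1 is double-bonded to the terminal carbon C5.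

Now compare the right side. C1-C4 forms, and no drawn bond breaks. C5-C1 becomes single, and C5 becomes a methylene carbon with the unpaired electron.

Two questions are open. How long is the forming bond at the transition state? And what does the double bond look like there?

Begin with the reactant, where the calculation places C5-C1 at 1.32 Å at the path's start. The optimised transition state has C1-C4 measuring 2.34 Å in the transition structure and C5-C1 at 1.34 Å at the saddle. On the right side of the equation, we find a C1-C4 length of 1.53 Å at the end of the path and C5-C1 at 1.48 Å at the end of the path.

Now we can turn to the energies, and numbers mean gas-phase electronic energy, measured from the reactant-side minimum. OrbMol v2 (a neural network potential) supplied both energies and geometries.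

How high is the climb, then? The computed step has a 2.0 kcal/mol barrier. And what is the balance of the whole step? It has a reaction energy that comes to -33.9 kcal/mol from start to end of the path. The path was traced from one initial conformer. The potential imitates ωB97M-V/def2-TZVPD.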